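Given the step `N[N@H+:8](/[N:5]=[CH:3]\[CH2-:2])[CH3:9]>>N[NH:8]/[N:5]=[CH:3]\[CH2:2][CH3:9]`, in which C2-C9 has to be made and C9-N8 broken, how high is its barrier, and what allowance does a next step of its kind need? A class here gathers steps in which the same bonds change; in this step a carbon-carbon bond forms and a carbon-nitrogen bond breaks; its fellow members are steps that start from one molecule, from a public data set, recomputed here. For the class it counts which bonds change and which of them share an atom, nothing else in the molecule; no member has more than 10 non-hydrogen atoms. The reactant is an open chain whose two formal charges cancel. At one end stands C2, a methylene carbon with the negative formal charge, joined to C3. C3 bears one hydrogen and a double bond to N5, and N5 is joined by a single bond to N8. N8 carries the positive formal charge and four different substituents: N5, an amino group, one hydrogen and the methyl carbon C9. The methyl group is the unit that changes its place: C9 departs from N8 and ends on C2, with C3 and N5 lying between these two atoms in the chain. In the product, the new C2-C9 bond makes C2 the methylene carbon of an ethyl group on C3, and C2 is neutral; N8 now bears one hydrogen, the amino group and N5, and is neutral too. The geometries come from B3LYP-D3(BJ)/def2-SVP; the barriers, electronic energies in the gas phase, count from the minimum at the reactant end of the path. Between B3LYP-D3(BJ)/def2-SVP and ωB97M-V/def2-TZVP this step's barrier moves by +8.0 kcal/mol: from 35.5 kcal/mol to 43.5 kcal/mol. That move has a median of +0.3 kcal/mol in its class (155 steps computed alike) and runs from -5.1 kcal/mol to +6.3 kcal/mol in eight of ten: this step lies over the upper end of that span. In the median the class hardly moves, by +0.3 kcal/mol: what matters is the allowance; for a next step computed alike expect the barrier at ωB97M-V/def2-TZVP within 6.0 kcal/mol of its barrier at B3LYP-D3(BJ)/def2-SVP plus the class's median: the sum lay that near in eight of ten or more of the steps counted. With nothing added this step's barriers at B3LYP-D3(BJ)/def2-SVP and at ωB97M-V/def2-TZVP lie 8.0 kcal/mol apart; the class's median added gives a sum of 35.8 kcal/mol, 7.7 kcal/mol away: outside the allowance. This step is one of the 155 steps counted.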